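Which bonds have to be made in `C1CC1[C:8]#[N+:5][O-:2].C[C:7](c1c(F)c(F)c(F)c(F)c1F)=[O:9]>>C[C@@:7]1(c2c(F)c(F)c(F)c(F)c2F)[O:2][N:5]=[C:8](C2CC2)[O:9]1`? C8-O9 has to form, and O2-C7 has to form. O9-C7 drops to a single bond. C8-N5 is drawn triple on the left and double on the right. No bond is drawn as breaking. In the product a ring runs through C7, O2, N5, C8 and O9, with C7 carrying the methyl group and the fluorinated benzene ring, and C8 carrying the cyclopropyl ring. The step drawn here, read from left to right, is a 1,3-dipolar cycloaddition of a nitrile oxide to a carbonyl group.

A barrier is always a barrier at some level, and a careful reader asks what stands behind it. Which structures, to begin with? The saddle point and the minima on both sides were optimised at B3LYP-D3(BJ)/def2-SVP, in gas phase; every other level here is a single point on those geometries. At the saddle point the reacting atoms form a ring of five atoms. How high does that saddle point stand above the two molecules? How much of that figure belongs to the level at which the energy is taken? And what becomes of the energy between the two sides?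

One convention has to be fixed now: unless something else is named, barriers are counted from the separated molecules and given in electronic energy, in the gas phase, at B3LYP-D3(BJ)/def2-SVP. What does the geometry's own level say of the height? The saddle point stands at a barrier of 5.3 kcal/mol above the separated molecules, in electronic energy at B3LYP-D3(BJ)/def2-SVP in the gas phase. A sceptic asks for the remaining levels, one at a time. The first single point yields a barrier of 11.3 kcal/mol above the separated molecules, in electronic energy at B3LYP/6-31G(d)//B3LYP-D3(BJ)/def2-SVP in the gas phase. Changing the basis set alone brings a barrier of 12.9 kcal/mol above the separated molecules, in electronic energy at B3LYP/def2-SVP//B3LYP-D3(BJ)/def2-SVP in the gas phase. The next single point gives a barrier of 6.2 kcal/mol above the separated molecules, in electronic energy at PBE0-D3(BJ)/def2-SVP//B3LYP-D3(BJ)/def2-SVP in the gas phase. The same name with another basis set gives a barrier of 9.2 kcal/mol above the separated molecules, in electronic energy at PBE0-D3(BJ)/def2-TZVP//B3LYP-D3(BJ)/def2-SVP in the gas phase. The last single point, with a basis set of its own, arrives at a barrier of 10.6 kcal/mol above the separated molecules, in electronic energy at ωB97X-D/6-311+G(d,p)//B3LYP-D3(BJ)/def2-SVP in the gas phase.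

Now the two ends of the path, in the same sequence. What lies between the separated reactants and the product? The geometry's own level returns a reaction energy of -32.0 kcal/mol between the separate, relaxed molecules of the two sides, in electronic energy at B3LYP-D3(BJ)/def2-SVP in the gas phase. The first single point returns a reaction energy of -28.3 kcal/mol between the separate, relaxed molecules of the two sides, in electronic energy at B3LYP/6-31G(d)//B3LYP-D3(BJ)/def2-SVP in the gas phase. The second comes to a reaction energy of -25.2 kcal/mol between the separate, relaxed molecules of the two sides, in electronic energy at B3LYP/def2-SVP//B3LYP-D3(BJ)/def2-SVP in the gas phase. For the third the calculation has a reaction energy of -37.1 kcal/mol between the separate, relaxed molecules of the two sides, in electronic energy at PBE0-D3(BJ)/def2-SVP//B3LYP-D3(BJ)/def2-SVP in the gas phase. The fourth yields a reaction energy of -34.1 kcal/mol between the separate, relaxed molecules of the two sides, in electronic energy at PBE0-D3(BJ)/def2-TZVP//B3LYP-D3(BJ)/def2-SVP in the gas phase. The last lands on a reaction energy of -33.3 kcal/mol between the separate, relaxed molecules of the two sides, in electronic energy at ωB97X-D/6-311+G(d,p)//B3LYP-D3(BJ)/def2-SVP in the gas phase.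

One question remains: how far does each barrier stand from the figure of the geometry's own level? For the first single point, with B3LYP-D3(BJ)/def2-SVP as the reference, B3LYP/6-31G(d)//B3LYP-D3(BJ)/def2-SVP gives a barrier, counted from the separated molecules, that is 6.0 kcal/mol higher, in electronic energy in the gas phase. For the second, with B3LYP-D3(BJ)/def2-SVP as the reference, B3LYP/def2-SVP//B3LYP-D3(BJ)/def2-SVP gives a barrier, counted from the separated molecules, that is 7.6 kcal/mol higher, in electronic energy in the gas phase. Turning to the third, with B3LYP-D3(BJ)/def2-SVP as the reference, PBE0-D3(BJ)/def2-SVP//B3LYP-D3(BJ)/def2-SVP moves the barrier, counted from the separated molecules, by no more than 0.9 kcal/mol, in electronic energy in the gas phase: the two values count as about the same. For the fourth, with B3LYP-D3(BJ)/def2-SVP as the reference, PBE0-D3(BJ)/def2-TZVP//B3LYP-D3(BJ)/def2-SVP gives a barrier, counted from the separated molecules, that is 3.9 kcal/mol higher, in electronic energy in the gas phase. And for the last, with B3LYP-D3(BJ)/def2-SVP as the reference, ωB97X-D/6-311+G(d,p)//B3LYP-D3(BJ)/def2-SVP gives a barrier, counted from the separated molecules, that is 5.3 kcal/mol higher, in electronic energy in the gas phase.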